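In `O=Cc1ccc([C:1]2=[CH:9][C:7](=[O:5])[C:3](=[O:8])[O:4]2)cc1>>O=Cc1ccc([C:1]([CH:9]=[C:7]=[O:5])=[O:4])cc1.[C-:3]#[O+:8]`, the bonds that have to break are O4-C3 and C3-C7. As drawn, from left to right, this step is a loss of carbon monoxide from a furan-2,3-dione to an alpha-oxoketene.

The reactant, `O=Cc1ccc([C:1]2=[CH:9][C:7](=[O:5])[C:3](=[O:8])[O:4]2)cc1`, is one molecule built from a five-membered ring and a benzene ring, and the benzene ring bears a formyl group para to the link between the two rings. The five ring atoms, in order, are O4, C1, C9, C7 and C3. C1 carries the benzene ring and is double-bonded to C9, which bears one hydrogen. C7 and C3 are neighbouring carbonyl carbons, with O5 on C7 and O8 on C3, and C3 has no further substituent. O4 is the ring oxygen, bonded to both C1 and C3.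

The product side has two molecules, `[O:5]=[C:7]=[CH:9][C:1](=[O:4])c1ccc(C=O)cc1` and `[C-:3]#[O+:8]`. Neither holds a bond between atoms that are unbonded in the reactant. With O4-C3 and C3-C7 gone, the ring is open, and C3 stands apart with O8 as carbon monoxide, drawn with a negative charge on C3 and a positive charge on O8. In that molecule C3-O8 rises to a triple bond. In the open chain, O4-C1 rises to a double bond, which makes C1 a ketone carbon bearing the benzene ring and C9. C9-C1 drops to a single bond and C7-C9 rises to a double bond. C7 is the ketene carbon at the end of the chain, doubly bonded to both C9 and O5, and C9 keeps its hydrogen.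

The comparison is of electronic energies in the gas phase; only the level of the energy changes: the geometries are those of B3LYP-D3(BJ)/def2-SVP; each reaction energy is taken between the separate, relaxed molecules of the two sides. For this step the calculation gives a reaction energy of 21.8 kcal/mol at B3LYP-D3(BJ)/def2-SVP and of 13.7 kcal/mol at ωB97M-V/def2-TZVP, a shift of -8.1 kcal/mol. Over 350 counted steps of this class, the median shift is -8.0 kcal/mol, with eight of ten between -8.7 kcal/mol and -6.3 kcal/mol; among those counted, this step lies inside that span. Given a further step of the class, the estimate of the reaction energy at ωB97M-V/def2-TZVP is the value at B3LYP-D3(BJ)/def2-SVP less 8.0 kcal/mol, give or take 1.7 kcal/mol, that span's farthest reach from its median; such a margin covers the move from one level to the other and says nothing of the error left at the second. Applied to this step, the rule turns 21.8 kcal/mol into 13.8 kcal/mol (less 8.0 kcal/mol); at ωB97M-V/def2-TZVP the calculation gives 13.7 kcal/mol; the difference, 0.1 kcal/mol, is inside the margin.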